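`CC[C:6](C)=[C:8]=O.O=[C:7]=[CH:5]Br`

An ethyl group and a methyl group sit on C6, and a bromine atom and a hydrogen atom sit on C5. Each of these two carbons is doubly bonded to a carbon that also carries a doubly bonded oxygen: C8 in the one molecule, C7 in the other. The step as drawn is `CC[C:6](C)=[C:8]=O.O=[C:7]=[CH:5]Br>>CC[C@:6]1(C)[C:8](=O)[C@@H:5](Br)[C:7]1=O`.

The step drawn here, read from left to right, is a [2+2] cycloaddition of two ketenes to a cyclobutane-1,3-dione.

Which atoms does each molecule bring? The molecule `CC[C:6](C)=[C:8]=O` brings C6 and C8. C8 carries two double bonds, one to C6 and one to oxygen, and no further group. The molecule `O=[C:7]=[CH:5]Br` brings C5 and C7. C7 likewise carries two double bonds, one to C5 and one to oxygen, and no further group. All the groups beyond those oxygens therefore stand on C6 and C5.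

Which atoms become joined? Two bonds form, and each links one molecule to the other. C6-C7 forms between the carbon with the ethyl and methyl groups and the carbon with the oxygen in the bromine-bearing molecule. C8-C5 forms between the carbon with the oxygen in the first molecule and the carbon with the bromine.

What becomes of the double bonds between carbons? C6-C8 drops to a single bond, and C5-C7 drops to a single bond. The double bonds to oxygen on C8 and C7 stand in the product as they stand in the reactants. Every atom of both molecules stays in the one product.

What is new in the product? The structure `CC[C@:6]1(C)[C:8](=O)[C@@H:5](Br)[C:7]1=O` holds one new four-membered ring, all of carbon. C8 and C7 stand opposite each other in it as ketone carbons, with C6 and C5 between them, and C6 and C5 are now stereocentres, each drawn with its configuration.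

Counted from the separated molecules; in this class two molecules meet at the saddle point; all at B3LYP-D3(BJ)/def2-SVP, geometries and harmonic frequencies too, as ideal gases at 298.15 K and 1 atm each.

From electronic to Gibbs free energy a barrier adds three changes: zero-point energy, thermal enthalpy, and entropy times minus the temperature.

A correction of +14.3 kcal/mol leads from 5.7 kcal/mol in electronic energy to 20.0 kcal/mol in free energy.

By itself the entropy term is +13.6 kcal/mol: two molecules that moved freely are one unit at the saddle point, and that motion is now vibration.

In the 99 reactions counted for this class the median correction is +13.8 kcal/mol, four in five from +12.9 kcal/mol to +14.7 kcal/mol; here it lies inside that range.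

For a further reaction of the class: its electronic barrier plus 13.8 kcal/mol, margin 0.9 kcal/mol: enough in at least four of five counted reactions.

This reaction's own sum, 19.5 kcal/mol, misses the computed 20.0 kcal/mol by 0.5 kcal/mol: inside the margin.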